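`CC[C:1]1=[CH:6][C@@H:4](C)[C:2](=[O:7])[CH2:3]1`

Notes to self, for when I come back to this one.

Start with what sits where. The ring has five atoms: C1, C6, C4, C2 and C3. C2 is the carbonyl carbon, double-bonded to O7, and it carries no other substituent. On one side of it stands C4, which bears a methyl group and one hydrogen and is a stereocentre as drawn. On the other side stands C3, a plain methylene. C1 bears the ethyl group and is joined to C3 by a single bond. C6 has one hydrogen, and the ring double bond runs between C1 and C6. So both ring neighbours of the carbonyl carbon are saturated, and the double bond joins the two remaining ring atoms.

The step as drawn: `CC[C:1]1=[CH:6][C@@H:4](C)[C:2](=[O:7])[CH2:3]1>>CC[C:1](/[CH:6]=[CH:4]/C)=[CH2:3].[C-:2]#[O+:7]`. 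

The step drawn here, read from left to right, is a cheletropic loss of carbon monoxide from a cyclic ketone to a diene.

Now read the two sides against each other. C4-C2 breaks and C3-C2 breaks, so C2 leaves the ring with O7 and nothing else. C4-C6 rises to a double bond, and C1-C3 rises to a double bond. C6-C1 drops to a single bond. C2-O7 ends as the triple bond of `[C-]#[O+]`. What remains of the ring is the open chain `[CH2:3]=[C:1](/[CH:6]=[CH:4]/C)CC`, with a methylene end at C3, the ethyl group still on C1 and the methyl group still on C4.

From the structures one would expect both ring bonds at C2 to break in a single pericyclic event. The forecaster concluded that the path would run in one stage through one transition state. The forecaster reasoned that two sigma bonds would have to weaken at once and that the new pi bonds would develop only late. The forecaster judged that those costs would fix the barrier, and it guessed a figure for it. The methyl group on C4 should stabilise partial radical or cationic character at that centre. The forecaster reasoned that C4-C2 would therefore loosen earlier than C3-C2. The forecaster assumed that the lost sigma bonds would be roughly paid back by the new pi bond and the stronger carbon-oxygen bond, so the transition state should lie near the middle of the path.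

Now the path itself, from the ketone end. What follows is electronic energy at B3LYP-D3(BJ)/def2-SVP in the gas phase wherever nothing else is named, with each barrier counted from the minimum at the reactant end of the path. The bond orders are of Wiberg's kind, in the IAO basis. What to watch is the pair of bonds from C2 into the ring, on the climb and beyond. At 24% of the stretch of the path in which the bonds change the electronic energy at B3LYP-D3(BJ)/def2-SVP in the gas phase is 36.1 kcal/mol above the minimum at the reactant end of the path, with C4-C2 at 1.86 Å (bond order 0.74), C3-C2 at 1.75 Å (0.81).

Where does the transition state lie? The transition state lies at 52% of the stretch of the path in which the bonds change. The blind forecast that the transition state would be central holds: judged by how far the bond changes have come, the transition state is central.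

And what does the pair look like at that saddle point? At 52% of the stretch of the path in which the bonds change the electronic energy at B3LYP-D3(BJ)/def2-SVP in the gas phase is 52.4 kcal/mol above the minimum at the reactant end of the path, with C4-C2 at 2.15 Å (bond order 0.38), C3-C2 at 2.10 Å (0.42).

How high is it? The top of the path carries a barrier in electronic energy above the minimum at the reactant end of the path at B3LYP-D3(BJ)/def2-SVP in the gas phase that comes to 52.4 kcal/mol. Next to it comes a barrier in electronic energy above the minimum at the reactant end of the path at ωB97M-V/def2-TZVP//B3LYP-D3(BJ)/def2-SVP in the gas phase that comes to 55.2 kcal/mol. The blind forecast of 47.0 kcal/mol for the barrier in electronic energy above the minimum at the reactant end of the path at B3LYP-D3(BJ)/def2-SVP in the gas phase lies 5.4 kcal/mol under the calculated value.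

Do the two bonds change together or one after the other? At the transition state, C4-C2 and C3-C2 are about equally far along. C4-C2 is half changed at 46% of the stretch of the path in which the bonds change, and C3-C2 is half changed at 48% of that stretch. On the sequence, the blind forecast that C4-C2 would change before C3-C2 along the path stays open: the calculation does not settle it.

The overall shape comes next. The forecast that the path would run in one stage holds: the path has a single stage.

Past the saddle point, the same pair is the thing to read. At 97% of the stretch of the path in which the bonds change the electronic energy at B3LYP-D3(BJ)/def2-SVP in the gas phase is 37.4 kcal/mol above the minimum at the reactant end of the path, with C4-C2 at 2.63 Å (bond order 0.06), C3-C2 at 2.67 Å (0.06). At 97% of that stretch the path is not yet at its end: the energy there lies 9.2 kcal/mol above the minimum at the product end of the path. The step as a whole carries a reaction energy of 28.2 kcal/mol in electronic energy between the minima at the two ends of the path at B3LYP-D3(BJ)/def2-SVP in the gas phase. At this level the step lies further uphill than the forecaster assumed in expecting the lost sigma bonds to be roughly paid back.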